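In `Clc1cccc(-c2cccc[n:1]2)c1.C[C:5](=[O:8])[O:9][OH:7]>>Clc1cccc(-c2cccc[n+:1]2[O-:7])c1.C[C:5]([OH:8])=[O:9]`, the pyridine nitrogen N1 carries no group of its own, and the ring carbon next to it bears a chlorophenyl ring. In the peracid, O7 stands at the end of the peroxide link: it holds H7 and is joined through O9 to the acetyl carbon C5, which also bears the methyl group and O8. The step drawn here, read from left to right, is an oxidation of a pyridine at nitrogen to its N-oxide by a peracid. From the two sides of the drawing, two bonds form, N1-O7 and H7-O8, and two break, O7-H7 and O7-O9. N1 ends with a formal positive charge and O7 with a formal negative charge. H7 moves between two oxygens of the same peracid, O9-C5 gains double-bond character and C5-O8 drops to a single bond, which leaves the acid on the right.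

How high is the saddle point of this change above the separated molecules, and what does each level of theory give for it? The saddle point and the minima on both sides were optimised at B3LYP-D3(BJ)/def2-SVP, and every other level is a single point on those geometries. The setting, unless another is named: electronic energy, B3LYP-D3(BJ)/def2-SVP, the gas phase, with a barrier measured from the separated molecules.

The geometry's own level comes first, with an 11.0 kcal/mol barrier in electronic energy above the separated molecules at B3LYP-D3(BJ)/def2-SVP in the gas phase. For the overall change the calculation returns a -23.3 kcal/mol reaction energy in electronic energy between the separate, relaxed molecules of the two sides at B3LYP-D3(BJ)/def2-SVP in the gas phase.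

The next level on these geometries leaves the dispersion term out of the energy. Here the saddle point stands at a 17.6 kcal/mol barrier in electronic energy above the separated molecules at B3LYP/def2-SVP//B3LYP-D3(BJ)/def2-SVP in the gas phase. The overall change comes to a -22.4 kcal/mol reaction energy in electronic energy between the separate, relaxed molecules of the two sides at B3LYP/def2-SVP//B3LYP-D3(BJ)/def2-SVP in the gas phase. The term itself can then be stated: at B3LYP-D3(BJ)/def2-SVP, in electronic energy, the D3(BJ) dispersion term lowers the barrier, counted from the separated molecules, by 6.6 kcal/mol.

The remaining level brings another functional and another basis set to the same structures. What does it give for the two quantities? For the saddle point it yields a 22.9 kcal/mol barrier in electronic energy above the separated molecules at ωB97M-V/def2-TZVP//B3LYP-D3(BJ)/def2-SVP in the gas phase. For the overall change it yields a -19.6 kcal/mol reaction energy in electronic energy between the separate, relaxed molecules of the two sides at ωB97M-V/def2-TZVP//B3LYP-D3(BJ)/def2-SVP in the gas phase. Against the geometry's own level, the shift is this: in electronic energy in the gas phase, the change from B3LYP-D3(BJ)/def2-SVP to ωB97M-V/def2-TZVP//B3LYP-D3(BJ)/def2-SVP raises the barrier, counted from the separated molecules, by 11.9 kcal/mol.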